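Look with me at the groups around the reacting atoms in this reaction: `C=C(N)[C:9](N)([C-:7]=[NH2+:2])[CH3:1]>>C=C(N)/[C:9](N)=[C:7](\[NH2:2])[CH3:1]`. The class of this step gathers steps that start from one molecule, drawn from a public data set and recomputed at one level, in each of which, as here, a carbon-carbon bond forms, a carbon-carbon bond breaks, a carbon-carbon single bond becomes a double bond and a carbon-nitrogen double bond becomes a single bond. Of a structure only the changing bonds, and which of them have an atom in common, decide on membership; 9 non-hydrogen atoms is the largest member's size.

What sits on C9 in the reactant? Four groups: the methyl carbon C1, an amino group, C7, and a vinyl group that carries an amino group on the carbon attached to C9 and ends in a methylene. And C7? You find it bonded to two atoms, C9 and N2, and it carries a formal negative charge. N2 bears two hydrogens and the formal positive charge, and a double bond joins it to C7.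

Which bonds change? There are four, and you can read all of them off the two drawings. C1-C9 breaks and C1-C7 forms in the same step, which places the methyl group on the neighbouring carbon. C7-N2 drops to a single bond, and C7-C9 rises to a double bond. Where do the reacting atoms stand at the saddle point? C1, C7 and C9 form a three-membered ring there, and N2 lies outside it. What is new in the product? A carbon-carbon double bond joins C7 and C9; C7 now bears the methyl group and the amino group of N2, C9 bears its amino group and the vinyl group, and both formal charges are gone.

The two barriers told here count from the minimum at the reactant end of the path; in this class one molecule passes through the saddle point; all at B3LYP-D3(BJ)/def2-SVP, geometries and harmonic frequencies too, as an ideal gas at 298.15 K and 1 atm. Zero-point energy, thermal enthalpy and entropy all change on the way up; the first two changes, and minus the temperature times the third, make the electronic barrier a free energy of activation. A correction of -2.3 kcal/mol leads from this step's barrier of 38.3 kcal/mol in electronic energy to 36.0 kcal/mol in free energy. A lone molecule gives up neither its translation nor much of its rotation on the way up, so the entropy term stays small: -0.3 kcal/mol. 114 steps of the class are counted: their median correction is -1.3 kcal/mol, and four of five run from -2.2 kcal/mol to -0.5 kcal/mol; this step's correction lies under that range. For a further step of the class: its electronic barrier less 1.3 kcal/mol, margin 0.9 kcal/mol: enough in at least four of five counted steps. For this step the median correction gives 37.0 kcal/mol, the computed barrier 36.0 kcal/mol: a gap of 1.0 kcal/mol, outside the margin.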